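I start with the drawing, `CC[C:3]#[N+:6][S-:7].C1CC[C:2](=[O:5])C1>>CC[C:3]1=[N:6][S:7][C:2]2(CCCC2)[O:5]1`, and look at what hangs on the reacting atoms. C3, the end carbon of the nitrile sulfide, carries an ethyl group and is joined to N6, which bears the positive charge as drawn. S7 sits at the other end with the negative charge and carries nothing but N6. In the ketone, C2 holds the carbonyl oxygen O5 and two methylene groups of the cyclopentane ring.

Reading across the arrow, two bonds form: C3-O5 and S7-C2. O5-C2 drops to a single bond, and C3-N6, drawn triple on the left, is drawn double on the right. The product holds two five-membered rings that share one carbon.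

As drawn, from left to right, this step is a 1,3-dipolar cycloaddition of a nitrile sulfide to a carbonyl group.

The saddle point and the minima on both sides were optimised at B3LYP-D3(BJ)/def2-SVP, and every other level is a single point on those geometries. How high is the barrier at each level, and how far apart do the numbers lie? The level is B3LYP-D3(BJ)/def2-SVP in the gas phase, the energies are given in electronic energy and a barrier is counted from the separated molecules, unless something else is named.

The starting figure is a barrier that comes to 3.3 kcal/mol in electronic energy above the separated molecules at B3LYP-D3(BJ)/def2-SVP in the gas phase. Changing the basis set alone gives a barrier that comes to 7.3 kcal/mol in electronic energy above the separated molecules at B3LYP-D3(BJ)/def2-TZVP//B3LYP-D3(BJ)/def2-SVP in the gas phase. Swapping the functional on the original basis set gives a barrier that comes to 2.5 kcal/mol in electronic energy above the separated molecules at PBE0-D3(BJ)/def2-SVP//B3LYP-D3(BJ)/def2-SVP in the gas phase. A third functional on that basis set gives a barrier that comes to 7.1 kcal/mol in electronic energy above the separated molecules at ωB97X-D/def2-SVP//B3LYP-D3(BJ)/def2-SVP in the gas phase. The last level differs in both functional and basis set, and it has a barrier that comes to 8.0 kcal/mol in electronic energy above the separated molecules at M06-2X/6-311+G(d,p)//B3LYP-D3(BJ)/def2-SVP in the gas phase.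

Now the whole step, from the ketone and the nitrile sulfide to the ring product. The starting figure is a -30.4 kcal/mol reaction energy in electronic energy between the separate, relaxed molecules of the two sides at B3LYP-D3(BJ)/def2-SVP in the gas phase. With the other basis set, the calculation has a -26.4 kcal/mol reaction energy in electronic energy between the separate, relaxed molecules of the two sides at B3LYP-D3(BJ)/def2-TZVP//B3LYP-D3(BJ)/def2-SVP in the gas phase. The second functional comes with a -38.0 kcal/mol reaction energy in electronic energy between the separate, relaxed molecules of the two sides at PBE0-D3(BJ)/def2-SVP//B3LYP-D3(BJ)/def2-SVP in the gas phase. The third shows a -34.8 kcal/mol reaction energy in electronic energy between the separate, relaxed molecules of the two sides at ωB97X-D/def2-SVP//B3LYP-D3(BJ)/def2-SVP in the gas phase. The last level has a -32.1 kcal/mol reaction energy in electronic energy between the separate, relaxed molecules of the two sides at M06-2X/6-311+G(d,p)//B3LYP-D3(BJ)/def2-SVP in the gas phase.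

What separates each barrier from the starting figure? Take the basis set: with B3LYP-D3(BJ)/def2-SVP as the reference, B3LYP-D3(BJ)/def2-TZVP//B3LYP-D3(BJ)/def2-SVP gives a barrier, counted from the separated molecules, that is 4.0 kcal/mol higher, in electronic energy in the gas phase. For the second functional, with B3LYP-D3(BJ)/def2-SVP as the reference, PBE0-D3(BJ)/def2-SVP//B3LYP-D3(BJ)/def2-SVP moves the barrier, counted from the separated molecules, by no more than 0.8 kcal/mol, in electronic energy in the gas phase: the two values count as about the same. For the third, with B3LYP-D3(BJ)/def2-SVP as the reference, ωB97X-D/def2-SVP//B3LYP-D3(BJ)/def2-SVP gives a barrier, counted from the separated molecules, that is 3.8 kcal/mol higher, in electronic energy in the gas phase. And for the last level, with B3LYP-D3(BJ)/def2-SVP as the reference, M06-2X/6-311+G(d,p)//B3LYP-D3(BJ)/def2-SVP gives a barrier, counted from the separated molecules, that is 4.7 kcal/mol higher, in electronic energy in the gas phase.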